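In which ring of atoms do the bonds change in the step `C[CH:1](N)[NH:7][CH:3](C)C>>C[C-:1](N)[NH+:7]=[C:3](C)C.[H][H]`, and which bonds are they? The class of this step gathers steps that start from one molecule, drawn from two public data sets and recomputed at one level, in each of which, as here, a hydrogen-hydrogen bond forms, two carbon-hydrogen bonds break and a carbon-nitrogen single bond becomes a double bond. The class takes in which changing bonds share an atom and leaves out all else in a structure; in size the members go up to 7 non-hydrogen atoms.

The ring at the saddle point holds five reacting atoms: C1, the H1 that it carries, N7, C3 and the H3 that C3 carries. The reactant `C[CH:3](C)[NH:7][CH:1](C)N` is a single open-chain amine. Its nitrogen N7 joins C1 to C3 and carries one hydrogen of its own. C1 carries a methyl group, an amino group and H1. C3 carries two methyl groups and H3. Of the two carbons, only C1 has a second nitrogen on it. The hydrogens that react stand one on each carbon beside N7. C1-H1 breaks and C3-H3 breaks. H3-H1 forms, and H1 and H3 leave as the molecule `[H][H]`. The other product is `C[C:3](C)=[NH+:7][C-:1](C)N`. New in it is the double bond between C3 and N7: C3-N7 rises to a double bond. N7 now bears a formal positive charge. C1 now bears a formal negative charge and has no hydrogen left on it, and C3 has none left either. The two formal charges are of opposite sign and leave this product neutral overall, as the reactant is.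

One level throughout, B3LYP-D3(BJ)/def2-SVP, geometries and harmonic frequencies included; 298.15 K, an ideal gas at 1 atm; in this class one molecule passes through the saddle point; each barrier is taken from the minimum at the reactant end of the path. A free energy of activation holds more than the electronic barrier: the changes in zero-point energy and thermal enthalpy, and the entropy change times minus the temperature. This step has an electronic barrier of 65.9 kcal/mol; in free energy it stands at 60.7 kcal/mol: a correction of -5.2 kcal/mol. In the 40 steps counted for this class the median correction is -5.8 kcal/mol, four in five from -6.7 kcal/mol to -4.6 kcal/mol; this step's correction lies inside that range. With 5.8 kcal/mol taken off, the electronic barrier met the barrier in free energy within 1.2 kcal/mol in at least four of five counted steps; the same serves for a further step of the class. Tried on this step: 65.9 kcal/mol with 5.8 kcal/mol taken off comes to 60.1 kcal/mol; the calculation gives 60.7 kcal/mol: 0.6 kcal/mol off, inside the margin.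

How often such an estimate holds was counted on some computed cases of the class; for further cases it may hold less often.

B3LYP-D3(BJ)/def2-SVP puts this step's electronic barrier too low: on the same geometries ωB97M-V/def2-TZVP gives 76.7 kcal/mol.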